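`C[C:1]#[C:9]C.C[B:7](Cl)[Cl:4]`

Let me start with what is drawn. C1 and C9 are the two carbons of a triple bond, and each carries a methyl group. B7 carries a methyl group and two chlorines, and one of those chlorines is Cl4. The reaction as drawn is `C[C:1]#[C:9]C.C[B:7](Cl)[Cl:4]>>C/[C:1](=[C:9](\C)[Cl:4])[B:7](C)Cl`. The step drawn here, read from left to right, is a haloboration of an alkyne, boron and the halogen adding to one side over four centres.

I read the bonds off the drawing. C1-B7 forms. C9-Cl4 forms. B7-Cl4 breaks. So B7 ends up on C1 and Cl4 ends up on C9. B7 keeps its methyl group and its other chlorine.

What should happen along the way? The forecaster reasoned that boron would act as the electrophile through its empty orbital. It reasoned that the triple bond would donate into boron and start C1-B7. It expected the hold of boron on Cl4 to weaken as boron took on electrons. The forecaster reasoned that C9 would need cationic character before Cl4 swung over. So it concluded that B7-Cl4 would change before C9-Cl4. It pictured a path in two stages: boron engaging the triple bond, then a chloride shift. It judged that the transition state would sit midway. The forecaster argued that the need to stretch the boron-chlorine bond would set the barrier.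

Now I walk the path. I fix my terms. The bond orders are of Wiberg's kind, in the IAO basis. Unless something else is named, an energy here is an electronic energy at B3LYP-D3(BJ)/def2-SVP in the gas phase, and a barrier is counted from the complex of the two partners.

I watch C1-B7, C9-Cl4 and B7-Cl4. At 1% of the stretch of the path in which the bonds change the electronic energy at B3LYP-D3(BJ)/def2-SVP in the gas phase is 4.9 kcal/mol above the complex of the two partners, with C1-B7 at 2.50 Å (bond order 0.11), C9-Cl4 at 3.02 Å (0.00), B7-Cl4 at 1.79 Å (1.12).

Do C1-B7 and B7-Cl4 change in one go? Along the path C1-B7 changes before B7-Cl4. I pin that down with C1-B7 is half changed at 30% of the stretch of the path in which the bonds change.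

What of the two bonds at Cl4? The blind forecast that B7-Cl4 would change before C9-Cl4 along the path does not hold: along the path C9-Cl4 and B7-Cl4 change together.

How many stages does the path have? The forecast that the path would run in two stages does not hold: the path runs in one stage.

Where does the transition state lie? The transition state comes at 47% of the stretch of the path in which the bonds change. The blind forecast that the transition state would be central holds: judged by how far the bond changes have come at the transition state, 46% on average (under 40% early, over 60% late), the transition state is central; the per cent of the stretch says where it lies on the way, which is another measure.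

How high is the barrier? The calculation gives a barrier in electronic energy above the complex of the two partners at ωB97M-V/def2-TZVP//B3LYP-D3(BJ)/def2-SVP in the gas phase that comes to 18.8 kcal/mol. Beside it stands a barrier in electronic energy above the complex of the two partners at B3LYP-D3(BJ)/def2-SVP in the gas phase that comes to 17.7 kcal/mol. The blind forecast of 18.0 kcal/mol for the barrier in electronic energy above the complex of the two partners at B3LYP-D3(BJ)/def2-SVP in the gas phase was 0.3 kcal/mol too high, which counts as a hit.

Next I read the three bonds again, with Cl4 now in view on C9. At 76% of the stretch of the path in which the bonds change the electronic energy at B3LYP-D3(BJ)/def2-SVP in the gas phase is 5.4 kcal/mol above the complex of the two partners, with C1-B7 at 1.57 Å (bond order 0.91), C9-Cl4 at 1.91 Å (0.84), B7-Cl4 at 2.28 Å (0.36). At 76% of that stretch the path is not yet at its end: the energy there lies 11.1 kcal/mol above the minimum at the product end of the path. The step comes with a -5.7 kcal/mol reaction energy in electronic energy between the minima at the two ends of the path at B3LYP-D3(BJ)/def2-SVP in the gas phase.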